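In the open-chain molecule `C=[C:6]=[C:2]([NH2:7])[CH:3]=C`, three groups meet at C2: the amino group through N7, the vinyl group through C3, and the allene unit through a double bond to its central carbon, C6. C6 bears no hydrogen and carries a second double bond, to a terminal methylene; C3 bears one hydrogen and is double-bonded to the terminal methylene of the vinyl group. The step is drawn as `C=[C:6]=[C:2]([CH:3]=C)[NH2:7]>>C=[C:6]([C-:2]=[NH2+:7])[CH:3]=C`. In this step a carbon-carbon bond forms, a carbon-carbon bond breaks, a carbon-nitrogen single bond becomes a double bond and a carbon-carbon double bond becomes a single bond; the steps of its class, steps that start from one molecule, taken from a public data set and computed anew, all share this pattern of bonds between the same elements. Membership goes by the changing bonds and by which of them share an atom, not by what else the molecule bears; the largest member has 10 non-hydrogen atoms. The vinyl group is the migrating unit: C2-C3 breaks and C3-C6 forms, and the attachment of the group passes from C2 to C6. In the same step C2-C6 drops to a single bond and C2-N7 rises to a double bond. At the saddle point C2, C3 and C6 form a three-membered ring, and N7 lies outside it. New in the product is the bond from C6 to the vinyl group: C6 now bears that group, the methylene and C2. C2 has two neighbours, C6 and N7, bears no hydrogen and carries a formal negative charge. N7, with its two hydrogens, carries a formal positive charge, while the reactant is drawn without charges. The two barriers told here count from the minimum at the reactant end of the path; in this class one molecule passes through the saddle point; all at B3LYP-D3(BJ)/def2-SVP, geometries and harmonic frequencies too, as an ideal gas at 298.15 K and 1 atm. Zero-point energy, thermal enthalpy and entropy all change on the way up; the first two changes, and minus the temperature times the third, make the electronic barrier a free energy of activation. In electronic energy the barrier is 50.8 kcal/mol, in free energy 49.5 kcal/mol: this step's correction comes to -1.3 kcal/mol. Counted over 110 of the class's steps, the correction has a median of -1.6 kcal/mol; the middle four fifths reach from -2.5 kcal/mol to -0.8 kcal/mol; the step told here lies inside that range. The rule to carry over: electronic barrier less 1.6 kcal/mol gives the barrier in free energy, within 0.9 kcal/mol for at least four in five counted steps. Tried on this step: 50.8 kcal/mol with 1.6 kcal/mol taken off comes to 49.2 kcal/mol; the calculation gives 49.5 kcal/mol: 0.3 kcal/mol off, inside the margin.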